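What did the forecaster have to go on? I note it down. It saw the two drawn structures, the list of bonds that change, the method and the medium. It saw no number from any calculation.

I look at the same drawings myself. The reactant is `C1=NC[C:6](=[N+:9]=[CH-:1])C1`. C6 is a member of a five-membered ring. From C6 a double bond leads out to N9, and N9 is doubly bonded to C1. N9 carries the formal positive charge, C1 the formal negative one. The product is `C1=NC[C:6]2(C1)[N:9]=[CH:1]2`. There C6, N9 and C1 make a ring of three atoms, and C6 belongs to both rings. Between the two drawings C6-C1 forms. C6-N9 drops to a single bond. No bond breaks. I fix that and go on.

Now the forecaster's reasoning. The forecaster mistakenly pictured the unit of C6, N9 and C1 as bent, so that the two end carbons would be close in the reactant; in fact the unit is nearly linear at N9 and holds them apart. It reasoned, also mistakenly, that the lone pair on C1 would point roughly toward C6; that lone pair points outward, away from C6. On the forecaster's picture, closing the ring should then need only some bending and a change at C6 from planar to tetrahedral. The forecaster thought the two neighbouring methylene groups would not resist that change. It reasoned that ring closure would remove the separation of charge, so the product should lie well below the reactant. From such a step the forecaster inferred an early transition state, with the forming bond expected to be long. The forecaster concluded that the barrier would be low, and that bending and lost delocalisation would make it up.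

That is the forecast. Now I turn to the calculation, geometry first. The reacting atoms form a ring of three at the saddle point, and the calculation gives C6-C1 at 1.95 Å at the transition state.

Next I want bond orders and charges. One convention before them: charges are IAO charges and bond orders are Wiberg bond orders in the IAO basis, at B3LYP-D3(BJ)/def2-SVP on the data set's geometries. For the two changing bonds the calculation gives a C6-C1 bond order of 0.47 at the transition state and a C6-N9 bond order of 1.39. On how far the new bond has come: C6-C1 stands at 25% of its change in bond order. For the two carbons that join, the calculation gives C1 with a charge of -0.14 e and C6 with a charge of 0.16 e.

Now the energies. I need a convention here too: unless something else is named, an energy here is an electronic energy at B3LYP-D3/TZVP in the gas phase, and a barrier is counted from the reactant as the data set optimised it on its own. Bond orders and charges are ours, at B3LYP-D3(BJ)/def2-SVP on the geometries of the RGD1 data set; the energies are that set's own, at B3LYP-D3/TZVP; the set assigned the saddle point to this reaction with a trained classifier, and it reports no path followed from it at a DFT level. The data set lists this step in the opposite direction: the side told here as the reactant is the one that it lists as the product, and the barrier told here is counted from the data set's own energies of the saddle point and of that side.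

How high is the climb? The calculation gives a 43.2 kcal/mol barrier in electronic energy at B3LYP-D3/TZVP in the gas phase (above the reactant as the data set optimised it on its own). How do the two sides compare? The calculation gives a reaction energy in electronic energy at B3LYP-D3/TZVP in the gas phase (between the molecules of the two sides, each as the data set optimised it on its own) that comes to -4.2 kcal/mol. And the way back? For that the calculation gives a 47.3 kcal/mol reverse barrier in electronic energy at B3LYP-D3/TZVP in the gas phase (above the product as the data set optimised it on its own).

I go through the items one by one. On the length of the forming bond: the blind forecast of 2.10 Å for C6-C1 at the transition state came out 0.15 Å too long, which counts as a hit. On the position of the transition state: the blind forecast that the transition state would be early holds: this is an early transition state. On the barrier: the blind forecast of 13.0 kcal/mol for the barrier in electronic energy at B3LYP-D3/TZVP in the gas phase (above the reactant as the data set optimised it on its own) came out 30.2 kcal/mol too low.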